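A: How high is the barrier of this step, and how far does the number differ from level to level?

B: Start with the drawing: `CC(C)/[CH:2]=[S+:7]/[O-:5].CC(=O)OC[C:4]#[C:3]C>>CC(=O)OC[C:4]1=[C:3](C)[C@H:2](C(C)C)[S:7][O:5]1`. On the left, C2 carries an isopropyl group and one hydrogen and is doubly bonded to S7. S7 also holds O5, with a formal positive charge on S7 and a formal negative charge on O5. In the second molecule, C3 and C4 share a triple bond; C3 carries a methyl group, and C4 carries a methylene group that bears the acetate ester. On the right, two new bonds stand in the product, C2-C3 and O5-C4. C2-S7 drops to a single bond, and C3-C4 is drawn double. As drawn, from left to right, this step is a 1,3-dipolar cycloaddition of a sulfine (a thiocarbonyl oxide) to an alkyne.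

The saddle point and the minima on both sides were optimised at B3LYP-D3(BJ)/def2-SVP, and at the saddle point the reacting atoms form a ring of five atoms. Every other level here is a single point on those geometries. So what does each level give for the barrier and for the reaction energy, and how far does each barrier stand from the one at the geometry's own level?

Unless something else is named, an energy here is an electronic energy at B3LYP-D3(BJ)/def2-SVP in the gas phase, and a barrier is counted from the separated molecules. For the step as drawn, the calculation has a barrier in electronic energy above the separated molecules at B3LYP-D3(BJ)/def2-SVP in the gas phase that comes to 10.3 kcal/mol. The two sides of the reaction come out with a -67.1 kcal/mol reaction energy in electronic energy between the separate, relaxed molecules of the two sides at B3LYP-D3(BJ)/def2-SVP in the gas phase.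

Now keep the method and exchange the basis set. This single point yields a barrier in electronic energy above the separated molecules at B3LYP-D3(BJ)/6-31G(d)//B3LYP-D3(BJ)/def2-SVP in the gas phase that comes to 10.2 kcal/mol. For the two sides it has a -65.1 kcal/mol reaction energy in electronic energy between the separate, relaxed molecules of the two sides at B3LYP-D3(BJ)/6-31G(d)//B3LYP-D3(BJ)/def2-SVP in the gas phase. What is the shift? Going from B3LYP-D3(BJ)/def2-SVP to B3LYP-D3(BJ)/6-31G(d)//B3LYP-D3(BJ)/def2-SVP, in electronic energy in the gas phase, moves the barrier, counted from the separated molecules, by 0.1 kcal/mol, which counts as about the same.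

Next comes a second functional, taken with two basis sets. The calculation now arrives at a barrier in electronic energy above the separated molecules at M06-2X/6-311+G(d,p)//B3LYP-D3(BJ)/def2-SVP in the gas phase that comes to 15.4 kcal/mol. Beside it stands a -64.5 kcal/mol reaction energy in electronic energy between the separate, relaxed molecules of the two sides at M06-2X/6-311+G(d,p)//B3LYP-D3(BJ)/def2-SVP in the gas phase. And the shift here? Going from B3LYP-D3(BJ)/def2-SVP to M06-2X/6-311+G(d,p)//B3LYP-D3(BJ)/def2-SVP, in electronic energy in the gas phase, raises the barrier, counted from the separated molecules, by 5.1 kcal/mol. With the other basis set, the step shows a barrier in electronic energy above the separated molecules at M06-2X/def2-TZVP//B3LYP-D3(BJ)/def2-SVP in the gas phase that comes to 21.3 kcal/mol. The two sides then have a -53.6 kcal/mol reaction energy in electronic energy between the separate, relaxed molecules of the two sides at M06-2X/def2-TZVP//B3LYP-D3(BJ)/def2-SVP in the gas phase. How far is that from the starting value? Going from B3LYP-D3(BJ)/def2-SVP to M06-2X/def2-TZVP//B3LYP-D3(BJ)/def2-SVP, in electronic energy in the gas phase, raises the barrier, counted from the separated molecules, by 11.0 kcal/mol.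

A third functional closes the round, again with two basis sets. The first of these gives a barrier in electronic energy above the separated molecules at ωB97X-D/def2-SVP//B3LYP-D3(BJ)/def2-SVP in the gas phase that comes to 15.6 kcal/mol. Its counterpart for the whole step is a -71.2 kcal/mol reaction energy in electronic energy between the separate, relaxed molecules of the two sides at ωB97X-D/def2-SVP//B3LYP-D3(BJ)/def2-SVP in the gas phase. The shift comes next: going from B3LYP-D3(BJ)/def2-SVP to ωB97X-D/def2-SVP//B3LYP-D3(BJ)/def2-SVP, in electronic energy in the gas phase, raises the barrier, counted from the separated molecules, by 5.3 kcal/mol. The last single point has a barrier in electronic energy above the separated molecules at ωB97X-D/6-311+G(d,p)//B3LYP-D3(BJ)/def2-SVP in the gas phase that comes to 18.1 kcal/mol. With it goes a -61.9 kcal/mol reaction energy in electronic energy between the separate, relaxed molecules of the two sides at ωB97X-D/6-311+G(d,p)//B3LYP-D3(BJ)/def2-SVP in the gas phase. And the final shift? Going from B3LYP-D3(BJ)/def2-SVP to ωB97X-D/6-311+G(d,p)//B3LYP-D3(BJ)/def2-SVP, in electronic energy in the gas phase, raises the barrier, counted from the separated molecules, by 7.8 kcal/mol.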